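The bonds to be made across `C[C:4](C)=[C:7]=O.O=[C:8]=[CH:3]c1cccs1>>C[C:4]1(C)[C:7](=O)[C@H:3](c2cccs2)[C:8]1=O` are C4-C8 and C7-C3, and the bonds to be given up are the carbon-carbon double bonds C4-C7 and C3-C8, each of which drops to a single bond. As drawn, from left to right, this step is a [2+2] cycloaddition of two ketenes to a cyclobutane-1,3-dione. One molecule, `C[C:4](C)=[C:7]=O`, is dimethylketene: C7 is its ketene carbon, doubly bonded to oxygen and to C4, and C4 carries two methyl groups. The other, `O=[C:8]=[CH:3]c1cccs1`, is a monosubstituted ketene: C8 is its ketene carbon, doubly bonded to oxygen and to C3, and C3 carries one hydrogen and a thiophene ring, attached through the ring carbon next to sulfur. Each new bond joins the ketene carbon of one molecule to the substituted carbon of the other. The product `C[C:4]1(C)[C:7](=O)[CH:3](c2cccs2)[C:8]1=O` has a new four-membered carbocycle, in which the carbonyl carbons C7 and C8 alternate with C3 and C4. C7 and C8 each now bear a ketone oxygen and two ring carbons, C4 is a quaternary carbon with two ring bonds and two methyl groups, and C3 bears its hydrogen and thienyl group between two ring bonds. Counted from the separated molecules: electronic energies, gas phase, geometries from B3LYP-D3(BJ)/def2-SVP throughout. This step's barrier is 5.3 kcal/mol at B3LYP-D3(BJ)/def2-SVP and 9.5 kcal/mol at ωB97M-V/def2-TZVP: it moves by +4.2 kcal/mol. Its class, 50 steps computed alike, has a median of +4.7 kcal/mol for that change, with eight of ten from +3.6 kcal/mol to +6.0 kcal/mol: this step lies inside that span. The rule to carry over to a next step of this class computed alike: barrier at B3LYP-D3(BJ)/def2-SVP plus the class's median gives the barrier at ωB97M-V/def2-TZVP, within 1.3 kcal/mol for eight of ten or more of the steps counted. With nothing added this step's barrier at B3LYP-D3(BJ)/def2-SVP lies 4.2 kcal/mol from the one at ωB97M-V/def2-TZVP; the class's median brings it to 10.0 kcal/mol, which is 0.5 kcal/mol off: within the allowance. None of the 50 steps counted is this step.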